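Question: follow the ring opening of `CC1=C(C)CC1` to `C=C(C)C(=C)C` along its computed path, and say where the transition state lies and how high the barrier is.

Answer. Begin at the reactant end, where every bond still stands as drawn. With its labels the reactant is `C[C:3]1=[C:7](C)[CH2:1][CH2:8]1`. It is a ring of four carbon atoms. C3 and C7 are joined by the double bond, and each of them carries a methyl group. C1 and C8 are the two methylene carbons; C1 is bonded to C7, C8 is bonded to C3, and the two methylene carbons are bonded to each other. The product, `C[C:3]([C:7](C)=[CH2:1])=[CH2:8]`, is an open chain with the same four carbons as its backbone.

Comparing the two drawings gives the bonds that change. C1-C8 breaks. C1-C7 rises to a double bond, and so does C8-C3. C7-C3 drops to a single bond. No bond forms, and the methyl groups stay where they are. The reacting atoms are the four ring carbons themselves.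

Three things are open. How long is C1-C8 at given points of the path, and what bond order does it keep there? Where on the path does the transition state lie? How high is the barrier?

Two conventions are needed for the answers. For the bonds, by bond order is meant the Wiberg bond order in the IAO basis, by charge the IAO charge. For the energies, what follows is electronic energy at B3LYP-D3(BJ)/def2-SVP in the gas phase wherever nothing else is named, with each barrier counted from the minimum at the reactant end of the path.

The bond to watch is the one between the two methylene carbons, the only one that is cut. Look at it at the start of the stretch: 3% into the stretch of the path in which the bonds change, the electronic energy at B3LYP-D3(BJ)/def2-SVP in the gas phase stands at 18.1 kcal/mol above the minimum at the reactant end of the path; C1-C8 is 1.80 Å long (bond order 0.94).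

Next, look for the place where this bond stands midway between what it was and what it becomes. In the calculation, C1-C8 reaches half of its change at 47% of the stretch of the path in which the bonds change. A point of the path lies close by: 50% into the stretch of the path in which the bonds change, the electronic energy at B3LYP-D3(BJ)/def2-SVP in the gas phase stands at 36.9 kcal/mol above the minimum at the reactant end of the path; C1-C8 is 2.23 Å long (bond order 0.49).

Where is the top of the path relative to this? On the computed path, the transition state lies at 41% of the stretch of the path in which the bonds change. As a verdict on its position, judged by how far the bond changes have come, the transition state is central. As for intermediates or separate phases, the path has a single stage.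

What remains is the height. The calculation finds a barrier in electronic energy above the minimum at the reactant end of the path at B3LYP-D3(BJ)/def2-SVP in the gas phase that comes to 38.2 kcal/mol. Single-point energies on the same geometries yield a barrier in electronic energy above the minimum at the reactant end of the path at ωB97M-V/def2-TZVP//B3LYP-D3(BJ)/def2-SVP in the gas phase that comes to 39.8 kcal/mol.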